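The bonds to be made in `C/[N+:7]([CH2-:3])=[CH:1]/C#N.FC(F)(F)[CH:9]=[CH2:5]>>C[N:7]1[CH2:3][C@@H:9](C(F)(F)F)[CH2:5][C@@H:1]1C#N` are C1-C5 and C3-C9. Nothing is severed outright: C5-C9, the double bond of the alkene, drops to a single bond, and C3-N7 is drawn single on both sides of the arrow. As drawn, from left to right, this step is a 1,3-dipolar cycloaddition of an azomethine ylide to an alkene.

The ylide `[CH2-:3]/[N+:7](C)=[CH:1]\C#N` holds its reacting atoms in the row C3, N7, C1. C3 is a methylene end with a formal negative charge, bonded to N7. N7 bears a formal positive charge and a methyl group, and it is doubly bonded to C1. C1 holds one hydrogen and a cyano group, so of the two carbon ends of the row, C1 bears a substituent and C3 bears hydrogens alone.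

The alkene `[CH2:5]=[CH:9]C(F)(F)F` brings two reacting carbons. C5 is its terminal methylene carbon, with two hydrogens. C9 holds one hydrogen and a trifluoromethyl group. Each partner therefore offers one carbon with a substituent and one with hydrogens alone. The labels pair them crosswise: C1-C5 joins the carbon with the cyano group to the methylene end of the alkene, and C3-C9 joins the methylene end of the ylide to the carbon with the trifluoromethyl group. Both new bonds link carbon to carbon.

The product `C[N:7]1[CH2:3][C@@H:9](C(F)(F)F)[CH2:5][C@@H:1]1C#N` contains a five-membered ring, and read round that ring the atoms are N7, C3, C9, C5, C1 and back to N7. It is neutral as drawn, with no formal charge on N7 or C3. The methyl group stays on N7, now a ring nitrogen singly bonded to C1 and C3. The cyano group stays on C1 and the trifluoromethyl group on C9, and these two ring carbons are separated by C5. C3 is the other ring methylene, standing between N7 and C9. C1 and C9 are stereocentres, each drawn with a specified configuration.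

The drawn structures fix which atoms end up joined; they give the two ends of the path and nothing between them. Between those ends stands a saddle point of endo shape.

At B3LYP-D3(BJ)/def2-SVP in the gas phase: electronic energies, counted from the complex of the two partners; a bond's progress is the share made of its change in Wiberg bond order between the path's two ends. 4.0 kcal/mol is the barrier, -48.0 kcal/mol the reaction energy. At the saddle point C1-C5 measures 2.44 Å (bond order 0.27) and C3-C9 measures 2.39 Å (bond order 0.26). There the two forming bonds have come 25% of their way on the mean; in its class, 258 steps computed alike, the median is 27% and eight of ten lie between 20% and 30%: this step lies inside that span. Halved at the median of their reaction energies, -43.0 kcal/mol, these steps show a median of 26% at the saddle points of the more downhill half and of 27% in the other half: within a point of each other: in this class the two halves do not part; this step is of the more downhill half. Three classes computed alike, in the order of their median reaction energies, each with that median and with the median of how far the bonds have come at its saddle points: this step's own class, 258 steps: -43.0 kcal/mol, 27%; 342 steps of the kind a [2+2] cycloaddition of a ketene with a carbonyl compound to a beta-lactone: -30.7 kcal/mol, 34%; 67 steps of the kind a [1,7]-sigmatropic hydrogen shift: -3.7 kcal/mol, 49%. Eight of ten or more of the steps of this step's class keep within 7 points of its median; allow for as much on a next step of the class. For steps of this kind the more reliable ωB97M-V/def2-TZVP puts the reaction energy about 9 kcal/mol lower than B3LYP-D3(BJ)/def2-SVP does, which would make it about -57 kcal/mol for this step. At ωB97M-V/def2-TZVP the median reaction energy for this step's class would be about -52 kcal/mol in place of -43.0 kcal/mol.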